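I start with what is drawn. The reactant is `COC[C@](C)(N)CN`, with labels `C[O:8][CH2:7][C@:1](C)(N)[CH2:6]N`. C1 is a carbon with four different neighbours. It bears a methyl group, an amino group, the methylene C6 and the methylene C7. C6 carries a second amino group. C7 carries the methoxy oxygen O8. The product is `C[O:8][C@:1](C)(N)[CH2:7][CH2:6]N`. There O8 sits on C1, and C7 stands between C1 and C6.

I list the bonds. C1-C6 breaks. C7-O8 breaks. C7-C6 forms. C1-O8 forms. C1 and C7 stay joined throughout. So two groups swap places across that link: the oxygen goes one way, the aminomethyl carbon goes the other. The reacting atoms C1, C6, C7 and O8 make a ring of four atoms at the transition state.

What would one say from the structures alone? The forecaster reasoned that O8 has lone pairs and could begin to bridge toward C1 while still bound to C7. It reasoned that the amino nitrogen on C1 could support positive character there as the bond to C6 weakens. From this pairing the forecaster concluded that the new oxygen contact to C1 would develop while the old bond from O8 to C7 lingered. The carbon shift was expected to finish the step. With one part of the exchange running apart from the other, the forecaster pictured a path in two stages through a single saddle. The forecaster judged the reaction close to thermoneutral, so the transition state should sit midway. With no catalyst, charge or solvent to help, the forecaster expected a barrier among the steepest for closed-shell molecules.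

Now I walk the path. Two conventions come before any number. On the energies: what follows is electronic energy at B3LYP-D3(BJ)/def2-SVP in the gas phase wherever nothing else is named, with each barrier counted from the minimum at the reactant end of the path. On the bonds: by bond order is meant the Wiberg bond order in the IAO basis, by charge the IAO charge.

I begin at the reactant end of the stretch and look at all four distances around the ring. In the calculation, at 1% of the stretch of the path in which the bonds change the electronic energy at B3LYP-D3(BJ)/def2-SVP in the gas phase is 25.3 kcal/mol above the minimum at the reactant end of the path, with C7-C6 at 2.48 Å (bond order 0.02), C1-O8 at 2.53 Å (0.03), C1-C6 at 1.89 Å (0.81), C7-O8 at 1.41 Å (0.96).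

Next question: how high is the top? The path's own summit amounts to a barrier of 80.7 kcal/mol in electronic energy above the minimum at the reactant end of the path at B3LYP-D3(BJ)/def2-SVP in the gas phase. A single-point refinement on the same geometry yields a barrier of 87.2 kcal/mol in electronic energy above the minimum at the reactant end of the path at ωB97M-V/def2-TZVP//B3LYP-D3(BJ)/def2-SVP in the gas phase. Against that height, the blind forecast of 60.0 kcal/mol for the barrier in electronic energy above the minimum at the reactant end of the path at B3LYP-D3(BJ)/def2-SVP in the gas phase was 20.7 kcal/mol too low.

Where on the stretch does the top lie? The transition state comes at 36% of the stretch of the path in which the bonds change. As for its position, the blind forecast that the transition state would be central holds: judged by how far the bond changes have come, the transition state is central.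

Then I move on past the summit, to the middle of the stretch. I want to see which of the four contacts still look like bonds there. Here at 50% of the stretch of the path in which the bonds change the electronic energy at B3LYP-D3(BJ)/def2-SVP in the gas phase is 62.3 kcal/mol above the minimum at the reactant end of the path, with C7-C6 at 1.77 Å (bond order 0.83), C1-O8 at 2.39 Å (0.26), C1-C6 at 2.37 Å (0.04), C7-O8 at 2.22 Å (0.06). The forecast that the carbon shift would finish the step does not hold: that shift is nearly complete here, while C1-O8 still lags.

That leaves the two bonds at oxygen. I ask where each one passes its midpoint. C7-O8 is half changed at 29% of the stretch of the path in which the bonds change. C1-O8 is half changed at 72% of that stretch. The sequence at O8: the blind forecast that C1-O8 would change before C7-O8 along the path does not hold: along the path C7-O8 changes before C1-O8.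

One question remains, the shape of the whole profile. The forecast that the path would run in two stages does not hold: the path runs in one stage.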